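`[CH2:9]=[N+:2]=[N-:7].CC(=O)c1ccc([C:1]#[CH:8])cc1>>CC(=O)c1ccc([C:1]2=[CH:8][N:7]=[N:2][CH2:9]2)cc1`

`[CH2:9]=[N+:2]=[N-:7].c1coc([C:1]#[CH:8])n1>>c1coc([C:1]2=[CH:8][N:7]=[N:2][CH2:9]2)n1`

Read from left to right, both reactions drawn here are of one class: each is a 1,3-dipolar cycloaddition of a diazo compound to an alkyne.

What stays the same in both reactions is the diazo partner, diazomethane, and the way it adds across a terminal alkyne. Its chain of three atoms runs from the methylene carbon C9 through the central nitrogen N2, with a formal plus charge, to the end nitrogen N7, with a formal minus charge. The alkyne has two carbons: C8 bears a hydrogen and C1 bears the substituent. In the 4-acetylphenyl member and the oxazol-2-yl member alike, two bonds form, C9-C1 and N7-C8, and no bond breaks as drawn. C9-N2 drops to a single bond, and the C1-C8 triple bond becomes a double bond. The one group that changes stands directly on C1, an atom that gains a bond, and next to C8. In the 4-acetylphenyl member it is a benzene ring joined to C1, carrying an acetyl group para to that link. In the oxazol-2-yl member it is a five-membered ring holding one oxygen and one nitrogen, joined to C1 through the carbon between them. Each product has a new five-membered ring of C1, C8, N7, N2 and C9, with a double bond between C1 and C8 and another between N2 and N7, and its group still on C1.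

The energies at both levels rest on the geometries optimised at B3LYP-D3(BJ)/def2-SVP; a gap is called only where it is larger than 1.0 kcal/mol; the numbers compared are electronic energies in the gas phase; for either member a barrier is the height above the separated molecules. The 4-acetylphenyl member comes to a barrier of 19.8 kcal/mol at B3LYP/def2-SVP, the oxazol-2-yl member to one of 13.2 kcal/mol; between the two lies a gap of 6.6 kcal/mol, the oxazol-2-yl member being the lower. The barriers at B3LYP-D3(BJ)/def2-SVP are 14.2 kcal/mol for the 4-acetylphenyl member and 8.0 kcal/mol for the oxazol-2-yl member, a gap of 6.2 kcal/mol with the oxazol-2-yl member as the lower. The change from B3LYP/def2-SVP to B3LYP-D3(BJ)/def2-SVP moves the 4-acetylphenyl member's barrier by -5.6 kcal/mol and the oxazol-2-yl member's by -5.2 kcal/mol; the oxazol-2-yl member's barrier less the 4-acetylphenyl member's makes a gap of -6.6 kcal/mol before the change and of -6.2 kcal/mol after, a move of 0.4 kcal/mol. For the 327 pairs counted in this class, which 313 reactions make up, the sizes of the moves have these medians: 6.9 kcal/mol for a barrier, 0.7 kcal/mol for a gap; for eight of ten gaps the move is 1.8 kcal/mol or less; where the gap is called at B3LYP/def2-SVP, in 238 pairs, the order holds at B3LYP-D3(BJ)/def2-SVP in 184, turns in 11 and is too close to call in 43; this pair is among those counted. When a further pair of the class is taken up, the gap at B3LYP/def2-SVP stands for the gap at B3LYP-D3(BJ)/def2-SVP, give or take 1.8 kcal/mol in eight cases of ten; a barrier by itself moves by 6.9 kcal/mol in the median, at least twice as far as a gap (0.7 kcal/mol); none of these numbers says how accurate either level is. This pair's gap moves by 0.4 kcal/mol, within the allowance of 1.8 kcal/mol; the pair's order holds: the oxazol-2-yl member has the lower barrier at B3LYP/def2-SVP and at B3LYP-D3(BJ)/def2-SVP.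

How often such an estimate holds was counted on some computed cases of the class; for further cases it may hold less often.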